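Trust only the drawing for now: `C[Se:3]C.CC(C)[C:8](=[O:9])[O:6][OH:2]>>C[Se:3](C)=[O:2].CC(C)[C:8]([OH:9])=[O:6]` On the left, Se3 carries two methyl groups and nothing else; on the right, O2 is joined to it through a double bond. O2 stands at the end of a peroxy chain, bonded to H2 and to O6; O6 sits on C8, and C8 carries the carbonyl oxygen O9 and an isopropyl group. The peroxy chain is the one place on the left where two oxygen atoms are joined. The step drawn here, read from left to right, is an oxidation of a selenide to the selenoxide by a peracid.

As drawn, two bonds form, Se3-O2 and H2-O9, and two break, O2-H2 and O2-O6. H2 is drawn on O2 on the left and on O9 on the right. At C8, O6-C8 rises to a double bond and C8-O9 drops to a single bond. When each of these changes happens, and what it costs, stays open.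

Terms first, then. The setting, unless another is named: electronic energy, B3LYP-D3(BJ)/def2-SVP, the gas phase, with a barrier measured from the complex of the two partners. By bond order is meant the Wiberg bond order in the IAO basis.

O2 is the atom to test. What do Se3-O2 and O2-O6 measure at a point on the path, and what of H2-O9 and O2-H2? 26% of the way along the stretch of the path in which the bonds change, the electronic energy at B3LYP-D3(BJ)/def2-SVP in the gas phase lies 9.9 kcal/mol above the complex of the two partners; Se3-O2 measures 2.38 Å (bond order 0.30), H2-O9 measures 1.74 Å (0.11), O2-H2 measures 1.00 Å (0.75), O2-O6 measures 1.70 Å (0.65).

Where, then, does the transition state lie? The transition state is reached at 37% of the stretch of the path in which the bonds change. How high does it stand? The calculation finds a barrier that comes to 10.3 kcal/mol above the complex of the two partners, in electronic energy at B3LYP-D3(BJ)/def2-SVP in the gas phase. Beside it stands a barrier that comes to 18.5 kcal/mol above the complex of the two partners, in electronic energy at ωB97M-V/def2-TZVP//B3LYP-D3(BJ)/def2-SVP in the gas phase. How far have the four bonds moved by then? At the transition state the four forming and breaking bonds stand, on average, at 24% of their change in bond order; under 40% counts as early and over 60% as late, so it is early; the per cent of the stretch measures something else, the place on the way. Which has come further at that point, O2-O6 or O2-H2? At the transition state, O2-H2 is less advanced than O2-O6.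

Do these bonds change together or one after the other? Along the path O2-H2 lags behind O2-O6, and along the path H2-O9 lags behind Se3-O2. And the pair at H2: do H2-O9 and O2-H2 part company or move as one? Along the path H2-O9 and O2-H2 change together. The path has a single stage.

Back to H2, then, and to the oxygen atoms O2 and O9. What do H2-O9 and O2-H2 measure further along the path? 99% of the way along the stretch of the path in which the bonds change, the electronic energy at B3LYP-D3(BJ)/def2-SVP in the gas phase lies 9.3 kcal/mol below the complex of the two partners; Se3-O2 measures 1.79 Å (bond order 1.03), H2-O9 measures 1.11 Å (0.59), O2-H2 measures 1.44 Å (0.27), O2-O6 measures 2.32 Å (0.04). The path goes on beyond the point at 99% of that stretch: the energy there is still 30.1 kcal/mol above the minimum at the product end of the path. The step has a -39.4 kcal/mol reaction energy between the minima at the two ends of the path, in electronic energy at B3LYP-D3(BJ)/def2-SVP in the gas phase.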